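Ring of reacting atoms at the saddle point of `Clc1cccc([C:5]#[N+:9][O-:2])c1.C[C:4](C)=[CH2:1]>>C[C:4]1(C)[O:2][N:9]=[C:5](c2cccc(Cl)c2)[CH2:1]1`: five atoms, C5, N9, O2, C4 and C1, and every bond that changes lies in it.

Note to self, read the left side atom by atom. The aryl molecule `[O-:2][N+:9]#[C:5]c1cccc(Cl)c1` carries the chain C5, N9, O2: C5 is triple-bonded to N9, N9 bears the formal plus, and O2, single-bonded to N9, bears the formal minus. Its benzene ring holds a chlorine meta to the carbon that bears C5. The other molecule, `[CH2:1]=[C:4](C)C`, is a small alkene: C1 is the methylene end, C4 carries the two methyl groups, and the double bond joins them.

So the three-atom chain has two open ends, C5 and O2, and the alkene has two ends, C1 and C4. Which goes with which? The drawn product `C[C:4]1(C)[CH2:1][C:5](c2cccc(Cl)c2)=[N:9][O:2]1` answers that: C5 is bonded to C1, and O2 is bonded to C4. The carbon with the two methyl groups ends up on oxygen, and the methylene end ends up on the aryl-bearing carbon.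

Check the valences. C5 starts with its aryl carbon and a triple bond to N9; in the product it has its aryl carbon, C1 and a double bond to N9, four bonds either way. C4 starts with two methyl groups and a double bond to C1; in the product it has two methyl groups, C1 and O2. N9 and O2 lose their formal charges, and O2-N9 is drawn single on both sides. C5-C1 and O2-C4 are the two new bonds, and no bond breaks outright. No hydrogen moves, C1 keeps its two, and the product holds every atom of both reactants. The closed ring of the product runs O2, N9, C5, C1, C4, with the chlorophenyl group on C5.

How high is the barrier to this ring closure?

Each number in a solvent rests on single points at the gas-phase geometries, in electronic energy at B3LYP-D3(BJ)/def2-SVP, and is set against the gas phase; the barrier is counted from the complex of the two partners; up to 0.5 kcal/mol counts as about the same.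

The calculation finds a barrier of 15.0 kcal/mol in the gas phase for this ring closure.

In the conductor-like model acetonitrile raises the barrier by 0.1 kcal/mol and toluene raises it by 0.1 kcal/mol: both count as about the same as in the gas phase.

In SMD acetonitrile leaves the barrier unchanged to the tenth of a kcal/mol and toluene raises it by 0.3 kcal/mol: both count as about the same as in the gas phase.

Which of the two continuum models is used, the conductor-like one or SMD, moves the barrier by no more than 0.5 kcal/mol for either solvent.

The charges are IAO charges.

The labelled atoms are the nitrile carbon C5, its nitrogen N9, its oxygen O2, the methylene carbon C1 and the alkene carbon C4 with the two methyl groups; at them C5-C1 and O2-C4 form, C5-N9 drops to a double bond and C1-C4 drops to a single bond.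

The labelled atoms bear about as much charge, whatever its sign, at the transition state as at the reactant end of the path.

In every 100 steps computed alike whose labelled atoms bear about as much charge, signs aside, at the transition state, acetonitrile in the conductor-like model lowers the barrier in 51, raises it in 16 and leaves it about the same in 33: this step belongs to the 33 with about the same barrier; in SMD acetonitrile leaves this step's barrier about the same.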